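Read from the left of `C/[N:8]=[C:5](\N)N[NH:4][C:1](=O)O>>C[N:8]([C:1](=O)O)[C:5]1(N)N[NH:4]1`, N8 bears a methyl group and stands in a double bond to C5. C5 also carries an amino group and a further nitrogen, and that nitrogen is bonded to N4. N4 in turn holds C1, the carbon of a carboxylic acid group. On the right, the carboxylic acid group stands on N8 beside the methyl group, and C5, still with its amino group, closes a three-membered ring with N4 and the nitrogen that links them. The drawn structures name the changes: N4-C5 forms, C1-N8 forms, N4-C1 breaks, and C5-N8 drops to a single bond. At the saddle point, the reacting atoms C1, N4, C5 and N8 form a ring of four atoms; that saddle point and the minima on both sides were optimised at B3LYP-D3(BJ)/def2-SVP in gas phase. How high does that saddle point stand, and what separates the two ends of the step? How far do these numbers differ from level to level on the same structures? What follows is electronic energy at B3LYP-D3(BJ)/def2-SVP in the gas phase wherever nothing else is named, with each barrier counted from the minimum at the reactant end of the path. The level of the optimisation yields a barrier of 65.3 kcal/mol in electronic energy above the minimum at the reactant end of the path at B3LYP-D3(BJ)/def2-SVP in the gas phase. For the whole step it returns a reaction energy in electronic energy between the minima at the two ends of the path at B3LYP-D3(BJ)/def2-SVP in the gas phase that comes to 28.4 kcal/mol. Two single points on these structures come next, taken one level after the other. The first of them yields a barrier of 65.8 kcal/mol in electronic energy above the minimum at the reactant end of the path at M06-2X/def2-TZVP//B3LYP-D3(BJ)/def2-SVP in the gas phase. The whole step then carries a reaction energy in electronic energy between the minima at the two ends of the path at M06-2X/def2-TZVP//B3LYP-D3(BJ)/def2-SVP in the gas phase that comes to 24.5 kcal/mol. In electronic energy in the gas phase, the change from B3LYP-D3(BJ)/def2-SVP to M06-2X/def2-TZVP//B3LYP-D3(BJ)/def2-SVP moves the barrier, counted from the minimum at the reactant end of the path, by 0.4 kcal/mol, which counts as about the same. The second single point yields a barrier of 63.9 kcal/mol in electronic energy above the minimum at the reactant end of the path at ωB97M-V/def2-TZVP//B3LYP-D3(BJ)/def2-SVP in the gas phase. For the whole step, the calculation returns a reaction energy in electronic energy between the minima at the two ends of the path at ωB97M-V/def2-TZVP//B3LYP-D3(BJ)/def2-SVP in the gas phase that comes to 25.1 kcal/mol. In electronic energy in the gas phase, the change from B3LYP-D3(BJ)/def2-SVP to ωB97M-V/def2-TZVP//B3LYP-D3(BJ)/def2-SVP lowers the barrier, counted from the minimum at the reactant end of the path, by 1.4 kcal/mol.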